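An ethyl group, a methyl group and a cyano group sit on the reacting atoms of `CC/[CH:5]=[CH:1]/[C:4](C)=[CH2:3].N#C[C:7]#[CH:8]>>CC[C@@H:5]1[CH:1]=[C:4](C)[CH2:3][C:7](C#N)=[CH:8]1`. As drawn, from left to right, this step is a Diels-Alder reaction with an alkyne as the dienophile.

What does the diene carry? Its four reacting carbons run C3, C4, C1, C5, with double bonds at C3-C4 and C1-C5, joined through the single bond C4-C1. C3 is a methylene end with two hydrogens. C4 bears the methyl group and C1 bears one hydrogen. C5, the other end, bears one hydrogen and the ethyl group. The C1-C5 double bond is drawn trans, with the ethyl group and C4 on opposite sides of it.

What does the alkyne carry? Its two reacting carbons, C7 and C8, are joined by a triple bond. C7 bears the cyano group, and C8 bears one hydrogen, which makes this a terminal alkyne.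

Which ends meet? Two bonds form. C3-C7 joins the methylene end of the diene to the carbon with the cyano group. C5-C8 joins the carbon with the ethyl group to the carbon with the hydrogen.

What becomes of the bonds already present? C3-C4 drops to a single bond, and C1-C5 drops to a single bond. C4-C1 rises to a double bond. C7-C8 drops from a triple bond to a double bond. No bond breaks outright, and no hydrogen changes its carbon.

What is new in the product? A six-membered carbon ring has closed, and it holds two double bonds, at C4-C1 and C7-C8. C3 is now a ring methylene group. C5 is a ring carbon with four single bonds, bearing its hydrogen and the ethyl group, and it is drawn with one defined configuration.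

In this class two molecules meet at the saddle point; level, geometries and harmonic frequencies: B3LYP-D3(BJ)/def2-SVP; ideal gases, 298.15 K, 1 atm each; barriers count from the separated molecules. Added here are the changes in zero-point energy and thermal enthalpy and the entropy term, which is minus the temperature times the change in entropy. In electronic energy 13.5 kcal/mol, in free energy 24.7 kcal/mol: this reaction's correction comes to +11.2 kcal/mol. The entropy term alone comes to +11.1 kcal/mol: at the saddle point two molecules move as one unit, and free motion has turned into vibration. 78 reactions of the class are counted: their median correction is +12.2 kcal/mol, and four of five run from +11.3 kcal/mol to +12.6 kcal/mol; here it lies under that range. A margin of 0.9 kcal/mol around the electronic barrier plus 12.2 kcal/mol took in at least four in five of these reactions: keep it for a further reaction. This reaction's own sum, 25.7 kcal/mol, misses the computed 24.7 kcal/mol by 1.0 kcal/mol: outside the margin.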